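The forecaster thought first of the reaction as drawn, `Br[C:2](/[CH:5]=[CH:3]/CCCC[CH:6]=[CH2:9])=[CH2:8]>>Br[C:2]1=[CH:5][C@@H:3]2CCCC[C@@H:6]2[CH2:9][CH2:8]1`. The step drawn here, read from left to right, is an intramolecular Diels-Alder reaction. The product, `Br[C:2]1=[CH:5][C@@H:3]2CCCC[C@@H:6]2[CH2:9][CH2:8]1`, holds two six-membered rings that share one bond. Read from the drawing, the diene runs through C8, C2, C5 and C3, and its partner is the terminal alkene C6=C9. A saturated chain of four carbons links C3 to C6. C3-C6 and C8-C9 are the two bonds that form. C5-C2 rises to a double bond, while C3-C5, C2-C8 and C6-C9 each drop to a single bond. The bromine stays on C2 from one end of the step to the other.

The forecaster judged the terminal alkene unactivated and the bromine on C2 a weak perturbation. It expected no strong polarisation to pull the two new bonds far apart in timing. The forecaster reasoned that the tether would hold C3 and C6 close from the outset, so C3-C6 should be the shorter of the two new bonds at the transition state. The bond between the unsubstituted termini C8 and C9 would be the longer one. The forecaster thought both bonds would remain well short of full single bonds at the transition state, which should then stand roughly midway along the path. The forecaster expected a purely thermal barrier from two unactivated partners. The intramolecular setup should ease it somewhat and the tether should raise it a little.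

In the calculation, the path runs in one stage. The two rings meet at C3-C6, and the ring fusion at the transition state is cis. How long are the two new bonds at that point? The optimised structure has C3-C6 at 2.39 Å at the transition state. The forecast of 2.20 Å for C3-C6 turned out 0.19 Å too short. The other new bond stands with C8-C9 at 2.14 Å. The forecast of 2.45 Å for C8-C9 turned out 0.31 Å too long. For comparison, the optimised structures also give C3-C6 at 1.55 Å at the product end of the path and C8-C9 at 1.53 Å.

Lengths alone leave open how far the electrons have moved, and bond orders come in at this point. Bond orders are Wiberg bond orders in the IAO basis and charges are IAO charges, at B3LYP-D3(BJ)/def2-SVP. The two new bonds carry a bond order of 0.30 for C3-C6 at the transition state and a bond order of 0.42 for C8-C9. Within the diene the structure shows a bond order of 1.35 for C5-C2, a bond order of 1.52 for C3-C5 and a bond order of 1.46 for C2-C8. Its alkene partner keeps a bond order of 1.52 for C6-C9. Measured against the two ends of the path, C3-C6 has made 31% of its change in bond order, and C8-C9 has made 42% of its change in bond order. The two forming bonds have made 36% of their change in bond order on average, with a synchronicity of 0.85 at the transition state. The blind forecast that the transition state would be central does not hold: the transition state is early.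

The remaining question is the energy of the step. Energies are given in electronic energy at M06-2X/def2-TZVP//B3LYP-D3(BJ)/def2-SVP in the gas phase and a barrier is counted from the minimum at the reactant end of the path, unless something else is named. Between its two ends the step has a -40.0 kcal/mol reaction energy in electronic energy between the minima at the two ends of the path at M06-2X/def2-TZVP//B3LYP-D3(BJ)/def2-SVP in the gas phase. Reaching the transition state takes a 25.5 kcal/mol barrier in electronic energy above the minimum at the reactant end of the path at M06-2X/def2-TZVP//B3LYP-D3(BJ)/def2-SVP in the gas phase. The blind forecast of 28.0 kcal/mol for the barrier in electronic energy above the minimum at the reactant end of the path at M06-2X/def2-TZVP//B3LYP-D3(BJ)/def2-SVP in the gas phase turned out 2.5 kcal/mol too high.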